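`Fc1cccc([C@H:5]2[CH2:7][CH:9]=[N:6]2)c1`

A fluorophenyl group sits on C5 in the step `Fc1cccc([C@H:5]2[CH2:7][CH:9]=[N:6]2)c1>>Fc1cccc(/[CH:5]=[N:6]/[CH:9]=[CH2:7])c1`, with the fluorine meta to the aryl carbon that carries C5.

The step drawn here, read from left to right, is a four-electron ring opening of a 1-azetine.

What stands around the ring of the reactant? The ring has four members: C5, C7, C9 and N6. C5 carries the aryl group and one hydrogen, and it is the one stereocentre of the molecule. Its two neighbours in the ring are C7, a methylene carbon with two hydrogens, and N6, a nitrogen with no substituent of its own. C9 carries one hydrogen and is joined to N6 by the double bond of the ring.

Which bonds change? All four bonds of the ring take part. C7-C5 breaks, and this is the bond that opens the ring. C7-C9 rises to a double bond. N6-C5 rises to a double bond as well. C9-N6 drops to a single bond.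

What stays as it was? The aryl group remains on C5, and the fluorine takes part in no bond change. C5, C7 and C9 each keep the hydrogens they carry in the reactant, so no hydrogen moves from one atom to another.

What is new in the product? It is an open chain with two double bonds, one between the methylene end C7 and C9, the other between N6 and C5. These two double bonds are linked through the nitrogen. C5 now bears the aryl group, one hydrogen and a double bond to nitrogen, and the stereocentre is gone.

Both barriers count from the reactant at its lowest located minimum, at B3LYP-D3(BJ)/def2-SVP in the gas phase, with geometries and harmonic frequencies of that level; in this class one molecule passes through the saddle point.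

Added here is the change in zero-point energy, the energy that a molecule's vibrations keep even at absolute zero.

A correction of -1.5 kcal/mol leads from 26.2 kcal/mol in electronic energy to 24.7 kcal/mol with zero-point energy.

Over 329 counted reactions of the class: a median of -1.8 kcal/mol, -2.1 kcal/mol to -1.5 kcal/mol for four in five.

Taking 1.8 kcal/mol off the electronic barrier of each of these reactions gave the one with zero-point energy to within 0.3 kcal/mol in at least four cases in five: the margin to keep.

Here: 24.4 kcal/mol with the median correction, 24.7 kcal/mol by the calculation: 0.3 kcal/mol apart, inside the margin.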